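The bonds to be made and broken are read from the labelled reaction `C/[C:7](=[N:6]\c1ccc(Br)cc1)[O:5][c:3]1ccccc1>>C[C:7]([N:6](c1ccc(Br)cc1)[c:3]1ccccc1)=[O:5]`: C3-N6 is the bond to be made, and C3-O5 is the bond to be broken. The step drawn here, read from left to right, is a Chapman rearrangement.

The reactant, `C/[C:7](=[N:6]\c1ccc(Br)cc1)[O:5][c:3]1ccccc1`, is an open-chain aryl imidate. Its imidate carbon, C7, carries a methyl group, a double bond to N6 and a single bond to O5. O5 is bonded in turn to C3, a ring carbon of a phenyl group, and this six-membered ring bears no substituent besides O5. N6 carries a para-bromophenyl group, bonded through a ring carbon of that second six-membered ring, with the bromine on the ring position para to N6. The four reacting atoms thus lie in one open chain, in the sequence C3, O5, C7, N6, with C3 and N6 at its two ends. C3 has two ring neighbours, and these stay bonded to it throughout the step. The reactant has a hydrogen on neither O5 nor N6, and the step moves no hydrogen. The methyl group, the bromine and the bond from N6 to the para-bromophenyl ring stand outside the list of changes. C3-N6 forms between the two ends of the chain, and C3-O5 breaks. O5-C7 rises to a double bond, and C7-N6 drops to a single bond. The product, `C[C:7]([N:6](c1ccc(Br)cc1)[c:3]1ccccc1)=[O:5]`, is an isomer of the reactant and a tertiary amide: N6 now bears two aryl groups and the acetyl carbon C7, and O5 is now the carbonyl oxygen on C7.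

Counted from the reactant at its lowest located minimum; in this class one molecule passes through the saddle point; all at B3LYP-D3(BJ)/def2-SVP in the gas phase, the geometries and harmonic frequencies too. Added here is the change in zero-point energy, the energy that a molecule's vibrations keep even at absolute zero. In electronic energy 42.1 kcal/mol, with zero-point energy 40.4 kcal/mol: this reaction's correction comes to -1.7 kcal/mol. Over 127 counted reactions of the class: a median of -1.7 kcal/mol, -1.9 kcal/mol to -1.4 kcal/mol for four in five. What to try on a further reaction of the class: take off 1.7 kcal/mol, allow a margin of 0.3 kcal/mol; at least four cases in five stayed inside that. Here: 40.4 kcal/mol with the median correction, 40.4 kcal/mol by the calculation: 0.0 kcal/mol apart, inside the margin.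

How often such an estimate holds was counted on some computed cases of the class; for further cases it may hold less often.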